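`CO[c:6]1[cH:5][cH:9]o[cH:8]1.C[N:1]=[O:2]>>CO[C:6]1=[CH:5][C@@H:9]2O[C@H:8]1[N:1](C)[O:2]2` Two bonds form between a furan that bears a methoxy group and the nitrogen-oxygen double bond of a nitroso compound that bears a methyl group: C8-N1 and C9-O2. The product as drawn is a bicycle in which the ring oxygen of the furan and the nitrogen-oxygen unit both link the same two carbon atoms. In the calculation, where the path begins, the two partners lie side by side in one complex.

Bond by bond, the Wiberg order (IAO basis, at B3LYP-D3(BJ)/def2-SVP) at the reactant end of the path, then at the transition state, then at the product end: C8-N1 0.03, 0.63, 0.97; C9-O2 0.02, 0.28, 0.92; C6-C5 1.23, 1.48, 1.74; C8-C6 1.52, 1.12, 0.95; C5-C9 1.59, 1.30, 0.98; N1-O2 1.89, 1.36, 0.94. C8 is the furan carbon between the ring oxygen and the carbon that carries the methoxy group, and C9 is the carbon on the other side of that ring oxygen; among the bonds that form or break the one furthest along at the transition state is C8-N1, which forms, at 65% of its change in bond order; the one least far along is C9-O2, which forms, at 30%. C8-N1 makes up 86% of the stretching of the two forming bonds in the transition state's imaginary mode (390i cm-1): the largest share.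

Again reactant end, transition state, product end of the path: the labelled atoms' IAO charges, at B3LYP-D3(BJ)/def2-SVP, in e: C8 -0.05, 0.09, 0.15; C6 0.16, 0.20, 0.20; C5 -0.25, -0.23, -0.29; C9 0.04, 0.09, 0.26; N1 0.08, 0.00, -0.11; O2 -0.25, -0.43, -0.34. O2 is the terminal oxygen of the nitroso group, bonded in the drawing to N1 alone, and the largest shift toward negative charge among the labelled atoms on the way to the transition state is O2's: 0.18 e. At the carbon that meets the nitrogen, on the way to the transition state C8 has become more positive by 0.14 e: the largest such shift among the labelled atoms. Both atoms stand at the end of two changing bonds. The Wiberg orders of an atom's own changing bonds, summed at the reactant end of the path, then at the transition state, then at the product end: O2 (C9-O2 and N1-O2): 1.91, 1.64, 1.86, with its lowest value at the transition state; C8 (C8-N1 and C8-C6): 1.55, 1.75, 1.92, with a value at the transition state that is neither its lowest nor its highest by as much as 0.10. For this exo approach, in which the reacting atoms close a ring of six at the transition state, the computed result is a barrier of 18.6 kcal/mol in electronic energy above the separated molecules at ωB97M-V/def2-TZVP//B3LYP-D3(BJ)/def2-SVP in the gas phase.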